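Bonds to make in `C/[N+:4]([CH2-:7])=[CH:1]\C#N.CO[C:2](C)=[CH2:3]>>CO[C@@:2]1(C)[CH2:7][N:4](C)[C@@H:1](C#N)[CH2:3]1`: C1-C3 and C7-C2, each joining one molecule to the other. The step drawn here, read from left to right, is a 1,3-dipolar cycloaddition of an azomethine ylide to an alkene.

The ylide is `[CH2-:7]/[N+:4](C)=[CH:1]/C#N`. Its three-atom unit runs C7, N4, C1: C7 is a methylene end carrying the formal minus charge, N4 carries the formal plus charge and a methyl group, and C1 is doubly bonded to N4 and bears one hydrogen and a cyano group. The alkene is `[CH2:3]=[C:2](C)OC`, with a double bond between C2 and C3. C3 is a methylene end; C2 bears a methoxy group and a methyl group. Matching the ends of the two units, C1 pairs with C3 and C7 pairs with C2. C3-C2 drops to a single bond. The saddle point of this step has the exo shape, with the methyl group on C2 as the reference group. The product, `CO[C@:2]1(C)[CH2:3][C@H:1](C#N)[N:4](C)[CH2:7]1`, holds a new five-membered ring of N4, C1, C3, C2 and C7, and both formal charges are gone. N4 is a neutral ring nitrogen with three single bonds, C3 and C7 are ring methylenes, and C1 and C2 are new stereocentres, C1 bearing hydrogen and cyano, C2 methoxy and methyl.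

Measured from the separated molecules, the two barriers share one level, B3LYP-D3(BJ)/def2-SVP, which also gave geometries and harmonic frequencies; each gas counts as ideal, 1 atm, 298.15 K; in this class two molecules meet at the saddle point. Zero-point energy, thermal enthalpy and entropy all change on the way up; the first two changes, and minus the temperature times the third, make the electronic barrier a free energy of activation. A correction of +14.5 kcal/mol leads from this step's barrier of 6.6 kcal/mol in electronic energy to 21.1 kcal/mol in free energy. By itself the entropy term is +13.8 kcal/mol: two molecules that moved freely are one unit at the saddle point, and that motion is now vibration. 62 of this class's steps give a median correction of +14.4 kcal/mol; their middle four fifths span +13.5 kcal/mol to +15.2 kcal/mol; the step told here lies inside that range. On a further step of the class add 14.4 kcal/mol to the electronic barrier and keep a margin of 0.9 kcal/mol: that held in at least four of five counted steps. Here: 21.0 kcal/mol by the sum, 21.1 kcal/mol by the calculation: 0.1 kcal/mol apart, inside the margin.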